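The question is how high the barrier of `C[C:9](C)=[C:8](N)O.C=[CH:6][O:7]C>>C=[CH:6][C:9](C)(C)[C:8](N)(O)[O:7]C` stands and what its transition state looks like.

The forecaster could see the structures, the bonds that change, the level and the medium. What it could not see was any number of the calculation. Partner A is `C=[CH:6][O:7]C`, which bears C6 and O7, and partner B is `C[C:9](C)=[C:8](N)O`, which bears C8 and C9. As drawn, C6 carries a methylene end and the methoxy oxygen O7. C8 carries an amino group and a hydroxyl group, and C9 carries two methyl groups. C8 and C9 are joined by a double bond. The drawing of the product tells what must happen: C6-C9 forms, O7-C8 forms, C6-O7 breaks, and C8-C9 drops to a single bond. C6 keeps its double bond to the methylene end and trades its oxygen neighbour for a carbon neighbour. C9 ends up with four carbon neighbours, and C8 ends up with three heteroatoms and C9. The reacting atoms C6, O7, C8 and C9 form a ring of four atoms at the transition state.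

The forecaster reasoned that a four-centre shift of this kind would be electronically disfavoured, since the orbitals should be unable to overlap constructively around so small a ring. It expected the amino and hydroxyl groups to make C8 a poor electrophile for the incoming oxygen. It also expected the two methyl groups on C9 to push the barrier up, since the new carbon-carbon bond would force a quaternary centre there. The forecaster inferred a definite figure for the barrier from these points. The forecaster judged that a moderately exothermic but strongly forbidden step should have a roughly balanced transition state. The forecaster assumed that the breaking C6-O7 bond would be stretched, and that the forming O7-C8 bond would be a little shorter than it. The forecaster pictured the transition state as central.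

The height of the barrier comes next. What follows is electronic energy at ωB97M-V/def2-TZVP on geometries from B3LYP-D3(BJ)/def2-SVP in the gas phase wherever nothing else is named, with each barrier counted from the complex of the two partners. The distortion of each partner and the interaction between them come first. The 71.7 kcal/mol of electronic energy to distort partner A, the 25.3 kcal/mol of electronic energy to distort partner B and the electronic interaction energy of -57.5 kcal/mol between them add up to the barrier of 39.5 kcal/mol in electronic energy above the separated molecules at B3LYP-D3(BJ)/def2-SVP in the gas phase. For the step itself, the calculation then gives a barrier in electronic energy above the complex of the two partners at ωB97M-V/def2-TZVP//B3LYP-D3(BJ)/def2-SVP in the gas phase that comes to 45.1 kcal/mol. The blind forecast of 48.0 kcal/mol for the barrier in electronic energy above the complex of the two partners at ωB97M-V/def2-TZVP//B3LYP-D3(BJ)/def2-SVP in the gas phase came out 2.9 kcal/mol too high. Across the whole step, the two ends of the path are separated by a reaction energy of -21.5 kcal/mol in electronic energy between the minima at the two ends of the path at ωB97M-V/def2-TZVP//B3LYP-D3(BJ)/def2-SVP in the gas phase.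

The geometry is taken bond by bond. For the new carbon-oxygen bond, the optimised structures hold O7-C8 at 1.43 Å at the product end of the path and O7-C8 at 2.27 Å at the transition state. The forecast of 1.95 Å for O7-C8 came out 0.32 Å too short. The old carbon-oxygen bond starts with C6-O7 at 1.36 Å at the reactant end of the path and stands with C6-O7 at 1.66 Å at the transition state. The forecast of 2.05 Å for C6-O7 came out 0.39 Å too long. For the new carbon-carbon bond, the optimised structures hold C6-C9 at 1.53 Å at the product end of the path and C6-C9 at 1.59 Å at the transition state.

The last item is the look of the transition state. Charges are IAO charges and bond orders are Wiberg bond orders in the IAO basis, at B3LYP-D3(BJ)/def2-SVP. The electron count between the partners comes in two matching entries: partner B has given up 0.63 e of charge at the transition state, and partner A has taken up 0.63 e of charge at the transition state. The three bonds that form or break have a bond order of 0.86 for C6-C9 at the transition state, a bond order of 0.59 for C6-O7 and a bond order of 0.14 for O7-C8. Between C8 and C9 stands a bond order of 1.01 for C8-C9. C6-C9 has covered 87% of the way to its product bond order, and C6-O7 has covered 44% of the way to its product bond order. Then O7-C8 has covered 15% of the way to its product bond order. The path has a single stage, and on average the three forming and breaking bonds stand at 49% of their change in bond order at the transition state. The blind forecast that the transition state would be central holds: the saddle point is central.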